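On the board we have `CC(C)O[C:8]1=[CH:5][CH2:6][S:3](=O)(=O)[CH2:7]1`, and we start with what sits where. The ring of this molecule has five atoms, four carbons and one sulfur. The sulfur, S3, carries two oxygens. An isopropoxy group sits on C8, and C8 is doubly bonded to C5, which carries one hydrogen. C7 is a methylene group between C8 and S3. C6 is a methylene group between C5 and S3. So the two sides of the sulfur differ: C7 has the oxygen-bearing carbon as its neighbour, and C6 has the plain methine carbon C5.

Now the reaction as drawn: `CC(C)O[C:8]1=[CH:5][CH2:6][S:3](=O)(=O)[CH2:7]1>>CC(C)O[C:8]([CH:5]=[CH2:6])=[CH2:7].O=[S:3]=O`. Two bonds break, C6-S3 and C7-S3, and the sulfur leaves with its two oxygens as sulfur dioxide. C6-C5 rises to a double bond, C8-C7 rises to a double bond, and C5-C8 drops to a single bond. What remains is a butadiene that keeps the isopropoxy group on C8, `C=CC(=C)OC(C)C`.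

What would a forecaster say from these drawings alone? The forecaster reasoned that six electrons would move in a cyclic array, so it expected one saddle point, no intermediate and a path in one stage. The forecaster reasoned that the departing sulfur dioxide would accept electrons and leave positive character on the carbon behind it. The forecaster mistakenly held that the oxygen on C8 should donate into that charge at C7, while C6 should get no such help; in fact it is a charge at C6, not at C7, that the oxygen can reach through the double bond. The forecaster concluded that C7-S3 would lengthen ahead of C6-S3. The forecaster reasoned that the two bonds to sulfur would have to be paid for before the new double bonds gave anything back, and that the oxygen should help on one side only. The forecaster judged that the transition state would be central.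

Now we follow the path from the reactant end to the product end, and we keep our eyes on the two bonds to sulfur. Bond orders are Wiberg bond orders in the IAO basis. Unless something else is named, an energy here is an electronic energy at B3LYP-D3(BJ)/def2-SVP in the gas phase, and a barrier is counted from the minimum at the reactant end of the path.

For the two bonds to sulfur, at 3% of the stretch of the path in which the bonds change the electronic energy at B3LYP-D3(BJ)/def2-SVP in the gas phase is 5.7 kcal/mol above the minimum at the reactant end of the path, with C6-S3 at 1.92 Å (bond order 0.69), C7-S3 at 1.86 Å (0.71).

Where does the top of the climb lie? The transition state comes at 44% of the stretch of the path in which the bonds change. The blind forecast that the transition state would be central holds: judged by how far the bond changes have come, the transition state is central.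

For the height of this saddle point, the calculation gives a barrier of 16.4 kcal/mol in electronic energy above the minimum at the reactant end of the path at B3LYP-D3(BJ)/def2-SVP in the gas phase. Right beside it we write a barrier of 30.6 kcal/mol in electronic energy above the minimum at the reactant end of the path at ωB97M-V/def2-TZVP//B3LYP-D3(BJ)/def2-SVP in the gas phase. The blind forecast of 33.0 kcal/mol for the barrier in electronic energy above the minimum at the reactant end of the path at B3LYP-D3(BJ)/def2-SVP in the gas phase was 16.6 kcal/mol too high.

At the saddle point we compare the two bonds to sulfur. At the transition state, C6-S3 is further along than C7-S3.

Past the saddle point we look at the same two bonds once more. Here at 73% of the stretch of the path in which the bonds change the electronic energy at B3LYP-D3(BJ)/def2-SVP in the gas phase is 10.2 kcal/mol above the minimum at the reactant end of the path, with C6-S3 at 2.72 Å (bond order 0.09), C7-S3 at 2.33 Å (0.27).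

Each bond to sulfur gets its own mark on the path. C6-S3 reaches half of its change at 38% of the stretch of the path in which the bonds change, and C7-S3 reaches half of its change at 56% of that stretch. As for the sequence of the two bonds, the blind forecast that C7-S3 would change before C6-S3 along the path has the numbers leaning against it: they put C6-S3 ahead, though not by enough on every measure for a firm call.

And how many stages does the path have? The forecast that the path would run in one stage holds: along the path the bonds change in one stage.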